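Bonds to break in `COC(OC)[C:8]1=[CH:5][C@H:2](C)[S:7](=O)(=O)[CH2:1]1>>COC(OC)[C:8](/[CH:5]=[CH:2]\C)=[CH2:1].O=[S:7]=O`: C2-S7 and C1-S7, the two links that hold S7 in its ring. Nothing new joins two atoms that were apart. Note to self on the reactant: it is a cyclic sulfone, a ring of five atoms with one carbon-carbon double bond. S7 carries two oxo oxygens and sits between C1 and C2. C1 is a plain methylene carbon bonded to C8. C2 is a stereogenic carbon with a methyl group and one hydrogen, and it is bonded to C5. C5 has one hydrogen. C8 carries the dimethoxymethyl group: one carbon with two methoxy groups and a hydrogen, bonded straight to the ring.

S7 leaves with its two oxygens as free sulfur dioxide. The open chain left behind is a diene: C2-C5 rises to a double bond, drawn in the (Z) form, C8-C1 rises to a double bond, and C5-C8 drops to a single bond. C1 is now a methylene end.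

As drawn, this reaction is a cheletropic loss of sulfur dioxide from a 3-sulfolene to a diene; a card (the numbers of one class's reactions, counted together) of that class is counted over 35 such reactions that we have computed ourselves; these reactions all start from a 3-sulfolene with a methyl group on a saturated ring carbon and a group on a double-bond carbon; where a reaction has more than one path, the card counts the one that forms the new stereogenic double bond in the (Z) form. The card's members are told apart by the group on the double-bond carbon farther from the methyl group; no other drawn feature differs among them. At ωB97M-V/def2-TZVP//B3LYP-D3(BJ)/def2-SVP in the gas phase, all energies are electronic; a barrier counts from the minimum at the reactant end of the path. The card's median barrier is 37.7 kcal/mol, and eight of ten of its barriers lie between 36.5 kcal/mol and 39.0 kcal/mol. With each member left out in turn, the median of the others misses its barrier by 0.9 kcal/mol on the mean and comes within two kcal/mol for 94% of them. The card's estimate for this reaction, made without it, comes to 37.7 kcal/mol. This reaction's own calculation finds a barrier of 39.2 kcal/mol. Held against the range that eight in ten of the card's barriers fill, this barrier lies over its upper end. By 1.5 kcal/mol the estimate is too low: a miss larger than the card's mean error, 0.9 kcal/mol. Of the two breaking bonds the card counts, in each reaction, the shorter and the longer; at the saddle point, in eight of ten of the card's reactions the shorter breaking bond (C1-S7 here) measures between 2.16 Å and 2.30 Å; the card's estimate is 2.24 Å, the calculated length 2.33 Å; in eight of ten of the card's reactions the longer breaking bond (C2-S7 here) measures between 2.42 Å and 2.52 Å; the card's estimate is 2.47 Å, the calculated length 2.42 Å.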